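Before any energy, what do the structures themselves say? The step as drawn is `c1ccc(-c2ccccc2[C:4]2=[CH:6][C:7](=[O:8])[C:3](=[O:10])[O:2]2)cc1>>c1ccc(-c2ccccc2[C:4]([CH:6]=[C:7]=[O:8])=[O:2])cc1.[C-:3]#[O+:10]`. The five-membered ring of the reactant holds O2, C3, C7, C6 and C4. C3 stands between O2 and C7 and carries O10; C7 carries O8. C6 bears one hydrogen. C4 bears a benzene ring, and that ring has a phenyl group on the carbon next to the point of attachment. The step drawn here, read from left to right, is a loss of carbon monoxide from a furan-2,3-dione to an alpha-oxoketene.

What has to happen to the bonds? Two bonds break, O2-C3 and C3-C7, and C3 departs with O10. In the remaining chain, O2-C4 rises to a double bond, C6-C4 drops to a single bond and C7-C6 rises to a double bond; in the departing carbon monoxide, C3-O10 rises to a triple bond.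

The saddle point and the minima on both sides were optimised at B3LYP-D3(BJ)/def2-SVP, and each other level here is a single point on those geometries. Two things remain to be known. How high is the barrier? And how much of that number belongs to the level used? A sceptic needs the terms of the count settled beforehand. Barriers are counted from the reactant at its lowest located minimum; unless something else is named they are given in electronic energy, in the gas phase, at B3LYP-D3(BJ)/def2-SVP.

Take the change of level on its own, beginning with the hybrid in the triple-zeta basis. Going from B3LYP-D3(BJ)/def2-SVP to PBE0-D3(BJ)/def2-TZVP//B3LYP-D3(BJ)/def2-SVP, in electronic energy in the gas phase, raises the barrier, counted from the reactant at its lowest located minimum, by 3.6 kcal/mol. The range-separated level comes next. Going from B3LYP-D3(BJ)/def2-SVP to ωB97X-D/def2-SVP//B3LYP-D3(BJ)/def2-SVP, in electronic energy in the gas phase, raises the barrier, counted from the reactant at its lowest located minimum, by 4.8 kcal/mol.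

A shift alone leaves the barrier itself unstated, so what are the values? Keeping the structures of the saddle point and of the minima on both sides as B3LYP-D3(BJ)/def2-SVP gave them, the barrier in electronic energy above the reactant at its lowest located minimum in the gas phase is 28.6 kcal/mol at B3LYP-D3(BJ)/def2-SVP, 32.2 kcal/mol at PBE0-D3(BJ)/def2-TZVP and 33.4 kcal/mol at ωB97X-D/def2-SVP.

One further question concerns the two ends of the step: how far apart do they lie once the two products have separated? For the geometry's own level, the calculation has a reaction energy in electronic energy between the separate, relaxed molecules of the two sides at B3LYP-D3(BJ)/def2-SVP in the gas phase that comes to 22.2 kcal/mol. Next stands a reaction energy in electronic energy between the separate, relaxed molecules of the two sides at PBE0-D3(BJ)/def2-TZVP//B3LYP-D3(BJ)/def2-SVP in the gas phase that comes to 24.7 kcal/mol. The remaining level brings a reaction energy in electronic energy between the separate, relaxed molecules of the two sides at ωB97X-D/def2-SVP//B3LYP-D3(BJ)/def2-SVP in the gas phase that comes to 23.2 kcal/mol. Outside that comparison, ωB97M-V/def2-TZVP, which benchmarks usually find more accurate, gives this step a barrier of 28.1 kcal/mol and a reaction energy of +14.1 kcal/mol on the same geometries.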